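Two bonds have to be made in `C1CC1[N+:7](=[CH2:8])[O-:6].C[C:3]#[C:5]c1ccc(Cl)cc1>>C[C:3]1=[C:5](c2ccc(Cl)cc2)[O:6][N:7](C2CC2)[CH2:8]1`: C8-C3 and O6-C5. No bond is drawn as breaking. As drawn, from left to right, this step is a 1,3-dipolar cycloaddition of a nitrone to an alkyne.

In `[CH2:8]=[N+:7]([O-:6])C1CC1`, N7 bears a formal positive charge and a cyclopropyl ring. It is double-bonded to the methylene carbon C8 and singly bonded to O6, which bears a formal negative charge. In `C[C:3]#[C:5]c1ccc(Cl)cc1`, the triple bond C3-C5 carries a methyl group on C3 and a chlorophenyl ring on C5. The product `C[C:3]1=[C:5](c2ccc(Cl)cc2)[O:6][N:7](C2CC2)[CH2:8]1` is a neutral five-membered ring that runs through C3, C5, O6, N7 and C8. C8-N7 drops to a single bond, and C3-C5 drops from a triple to a double bond. The methyl group, the chlorophenyl ring and the cyclopropyl ring stay on the atoms that carried them.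

The saddle point and the minima on both sides were optimised at B3LYP-D3(BJ)/def2-SVP in the gas phase. At that saddle point, C3, C5, O6, N7 and C8 form a ring of five atoms. Every other level here is a single point on those geometries. How high is the barrier to this saddle point, and what does each change of level do to it?

For all that comes, unless the sentence names something else, read every energy as electronic energy at B3LYP-D3(BJ)/def2-SVP in the gas phase and every barrier as measured from the separated molecules. The levels are taken one after another, beginning with those that keep the basis set of the optimisation. In electronic energy in the gas phase, the change from B3LYP-D3(BJ)/def2-SVP to B3LYP/def2-SVP//B3LYP-D3(BJ)/def2-SVP raises the barrier, counted from the separated molecules, by 8.4 kcal/mol. Next, in electronic energy in the gas phase, the change from B3LYP-D3(BJ)/def2-SVP to PBE0-D3(BJ)/def2-SVP//B3LYP-D3(BJ)/def2-SVP lowers the barrier, counted from the separated molecules, by 1.2 kcal/mol. With another basis set as well, in electronic energy in the gas phase, the change from B3LYP-D3(BJ)/def2-SVP to M06-2X/6-31G(d)//B3LYP-D3(BJ)/def2-SVP raises the barrier, counted from the separated molecules, by 3.1 kcal/mol. Finally, in electronic energy in the gas phase, the change from B3LYP-D3(BJ)/def2-SVP to ωB97M-V/def2-TZVP//B3LYP-D3(BJ)/def2-SVP raises the barrier, counted from the separated molecules, by 5.4 kcal/mol.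

What are the barriers themselves? The optimised structures give a 9.7 kcal/mol barrier above the separated molecules, in electronic energy at B3LYP-D3(BJ)/def2-SVP in the gas phase. The first single point gives an 18.1 kcal/mol barrier above the separated molecules, in electronic energy at B3LYP/def2-SVP//B3LYP-D3(BJ)/def2-SVP in the gas phase. The second comes to an 8.5 kcal/mol barrier above the separated molecules, in electronic energy at PBE0-D3(BJ)/def2-SVP//B3LYP-D3(BJ)/def2-SVP in the gas phase. The third yields a 12.8 kcal/mol barrier above the separated molecules, in electronic energy at M06-2X/6-31G(d)//B3LYP-D3(BJ)/def2-SVP in the gas phase. The fourth yields a 15.1 kcal/mol barrier above the separated molecules, in electronic energy at ωB97M-V/def2-TZVP//B3LYP-D3(BJ)/def2-SVP in the gas phase.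

How much energy separates the two sides of the step? The optimised minima give a reaction energy of -47.3 kcal/mol between the separate, relaxed molecules of the two sides, in electronic energy at B3LYP-D3(BJ)/def2-SVP in the gas phase. The first single point gives a reaction energy of -39.5 kcal/mol between the separate, relaxed molecules of the two sides, in electronic energy at B3LYP/def2-SVP//B3LYP-D3(BJ)/def2-SVP in the gas phase. The second comes to a reaction energy of -54.6 kcal/mol between the separate, relaxed molecules of the two sides, in electronic energy at PBE0-D3(BJ)/def2-SVP//B3LYP-D3(BJ)/def2-SVP in the gas phase. The third yields a reaction energy of -53.1 kcal/mol between the separate, relaxed molecules of the two sides, in electronic energy at M06-2X/6-31G(d)//B3LYP-D3(BJ)/def2-SVP in the gas phase. The fourth yields a reaction energy of -49.0 kcal/mol between the separate, relaxed molecules of the two sides, in electronic energy at ωB97M-V/def2-TZVP//B3LYP-D3(BJ)/def2-SVP in the gas phase.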